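What does this step do to its two molecules, and how high is its barrier?

In `C/[CH:4]=[CH:6]\O.N[CH:9]=O>>C[CH2:4][CH:6](O)[C:9](N)=O`, start with the groups at the reacting atoms: a hydroxyl group stands on C6, a methyl group stands on C4, and C9 carries H9, an amino group and a doubly bonded oxygen. A carbon-carbon bond forms, a carbon-hydrogen bond forms, a carbon-hydrogen bond breaks and a carbon-carbon double bond becomes a single bond: this pattern the step shares with the other members of its class, steps that start from two molecules, all from a public data set, all recomputed alike. In the steps of one class the same bonds change and the same ones share an atom; the members have at most 10 non-hydrogen atoms.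

One molecule is an enol, whose double bond joins C4 and C6, with the methyl and hydroxyl groups drawn cis across it. C4 and C6 each also bear one hydrogen. The other molecule is formamide, and H9 is the hydrogen on its carbonyl carbon C9. C9-H9 breaks, and H9 ends up on C4, where C4-H9 forms. C6-C9 forms as the new carbon-carbon bond, and C6-C4 drops to a single bond. At the saddle point the reacting atoms C4, C6, C9 and H9 make up a ring of four atoms. The product is a hydroxy amide: C6 now bears the amide carbon C9 along with its hydroxyl group and its hydrogen, and C4 has become a methylene group carrying the former H9.

Both barriers are electronic energies in the gas phase, counted from the separated molecules, on geometries from B3LYP-D3(BJ)/def2-SVP. At B3LYP/def2-SVP this step's barrier is 70.5 kcal/mol, at B3LYP-D3(BJ)/def2-SVP 65.2 kcal/mol: a move by -5.3 kcal/mol. That move has a median of -5.7 kcal/mol in its class (86 steps computed alike) and runs from -7.4 kcal/mol to -4.2 kcal/mol in eight of ten: this step lies inside that span. Take the barrier at B3LYP/def2-SVP of a next step computed alike and add the median of its class; the barrier at B3LYP-D3(BJ)/def2-SVP should lie within 1.7 kcal/mol of that: of the steps counted, eight of ten or more bear that out. Left as it stands, this step's 70.5 kcal/mol at B3LYP/def2-SVP lies 5.3 kcal/mol from its barrier at B3LYP-D3(BJ)/def2-SVP; the class's median added gives a sum of 64.8 kcal/mol, 0.4 kcal/mol away: within the allowance. This step is one of the 86 steps counted.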